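Look first at what hangs on the reacting atoms. In `Cl[C:2]([CH:3]=[CH2:1])=[CH2:5]` a chlorine sits on C2, an inner carbon, while C1 and C5 are plain methylene ends and C3 carries one hydrogen. In `NC(=O)[CH:9]=[CH2:4]` the primary amide group sits on C9, and C4 is a methylene end. What has to happen to reach `NC(=O)[C@H:9]1[CH2:5][C:2](Cl)=[CH:3][CH2:1][CH2:4]1`? C1-C4 forms and C5-C9 forms, so a ring closes. C3-C2 rises to a double bond, and C1-C3, C2-C5 and C4-C9 each drop to a single bond. The reacting atoms form a ring of six atoms at the transition state, which is endo and has the amide carbonyl group s-cis to the reacting C4-C9 double bond.

What would you say without a computer? The forecaster reasoned that the amide group pulls electron density out of the alkene and should bring the barrier below that of a plain alkene. It thought that the chlorine on C2 would be mildly deactivating. It also reasoned that joining C9 to C5 should be the poorer of the two orientations and would add something to the climb. For the reaction energy, the forecaster argued that trading pi bonds for sigma bonds in a new ring should release the amount usual for such a ring closure.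

Now you need a convention for the energies: unless something else is named, an energy here is an electronic energy at ωB97M-V/def2-TZVP on geometries from B3LYP-D3(BJ)/def2-SVP in the gas phase, and a barrier is counted from the separated molecules. For this saddle point the calculation gives a barrier of 18.1 kcal/mol in electronic energy above the separated molecules at ωB97M-V/def2-TZVP//B3LYP-D3(BJ)/def2-SVP in the gas phase. On the height of the climb, the blind forecast of 19.0 kcal/mol for the barrier in electronic energy above the separated molecules at ωB97M-V/def2-TZVP//B3LYP-D3(BJ)/def2-SVP in the gas phase was 0.9 kcal/mol too high, which counts as a hit. The two sides of the equation are separated by a -48.1 kcal/mol reaction energy in electronic energy between the separate, relaxed molecules of the two sides at ωB97M-V/def2-TZVP//B3LYP-D3(BJ)/def2-SVP in the gas phase. The blind forecast of -38.0 kcal/mol for the reaction energy in electronic energy between the separate, relaxed molecules of the two sides at ωB97M-V/def2-TZVP//B3LYP-D3(BJ)/def2-SVP in the gas phase was 10.1 kcal/mol too high.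

Is that the only number you can call the barrier? Change the starting point of the count. The two partners form a complex on their way in, and from there the same saddle point has a barrier of 20.6 kcal/mol in electronic energy above the complex of the two partners at ωB97M-V/def2-TZVP//B3LYP-D3(BJ)/def2-SVP in the gas phase. At the level of the geometry itself, counted from the complex of the two partners the barrier in electronic energy at B3LYP-D3(BJ)/def2-SVP in the gas phase is 4.0 kcal/mol higher than counted from the separated molecules. The depth of the complex is no sharp number here: in a double-zeta basis close partners borrow each other's basis functions, and that lowers both the complex and the transition state by a few kcal/mol against the separated molecules.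

Then change the level and leave every atom where it is. What does each one say? Keeping the structures of the saddle point and of the minima on both sides as B3LYP-D3(BJ)/def2-SVP gave them, the barrier in electronic energy above the separated molecules in the gas phase is 11.4 kcal/mol at B3LYP-D3(BJ)/def2-SVP, 21.1 kcal/mol at B3LYP/6-31G(d), 17.0 kcal/mol at M06-2X/def2-TZVP, 19.2 kcal/mol at ωB97X-D/def2-TZVP and 18.1 kcal/mol at ωB97M-V/def2-TZVP. You can also read each level as a step away from the geometry's own. Take the oldest functional of the set: in electronic energy in the gas phase, the change from B3LYP-D3(BJ)/def2-SVP to B3LYP/6-31G(d)//B3LYP-D3(BJ)/def2-SVP raises the barrier, counted from the separated molecules, by 9.7 kcal/mol. Next, in electronic energy in the gas phase, the change from B3LYP-D3(BJ)/def2-SVP to M06-2X/def2-TZVP//B3LYP-D3(BJ)/def2-SVP raises the barrier, counted from the separated molecules, by 5.6 kcal/mol. Finally, in electronic energy in the gas phase, the change from B3LYP-D3(BJ)/def2-SVP to ωB97X-D/def2-TZVP//B3LYP-D3(BJ)/def2-SVP raises the barrier, counted from the separated molecules, by 7.8 kcal/mol.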